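What can be trusted before any energy is in hand? The drawing, so begin there. Here is the starting structure with its reacting atoms labelled: `CC(=O)[C:3]1=[CH:1][C@H:2](c2ccccc2)[N:5]=[N:9][CH2:8]1`. The molecule has a six-membered ring with two adjacent nitrogen atoms joined by a double bond. C2 carries a phenyl group and one hydrogen, and it is bonded to N5. C8 is a methylene group bonded to N9. C3 stands next to C8 and bears an acetyl group. C1 links C3 to C2 and carries one hydrogen, and C3 and C1 are joined by a double bond. The two carbons bonded to nitrogen are unlike: C2 has the phenyl group, and C8 has two hydrogens.

What has to break? Read the reaction as drawn: `CC(=O)[C:3]1=[CH:1][C@H:2](c2ccccc2)[N:5]=[N:9][CH2:8]1>>CC(=O)[C:3](/[CH:1]=[CH:2]/c1ccccc1)=[CH2:8].[N:5]#[N:9]`. C2-N5 breaks and C8-N9 breaks. N5 and N9 leave as dinitrogen. C1-C3 drops to a single bond, C2-C1 rises to a double bond, C3-C8 rises to a double bond and N5-N9 rises to a triple bond. What remains is a diene with the acetyl group on C3.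

Where, then, is the fork? The bonds give none. The second path is `CC(=O)[C:3]1=[CH:1][C@@H:2](c2ccccc2)[N:5]=[N:9][CH2:8]1>>CC(=O)[C:3](/[CH:1]=[CH:2]\c1ccccc1)=[CH2:8].[N:5]#[N:9]`, and it breaks C2-N5 and C8-N9 as well. Its reactant as drawn, `CC(=O)[C:3]1=[CH:1][C@@H:2](c2ccccc2)[N:5]=[N:9][CH2:8]1`, has the opposite configuration at C2, but the two drawn reactants are simply mirror images, and either enantiomer can take either path. The two paths go by the name of the alkene they end in. In the E-alkene the phenyl group and C3 stand on opposite sides of the C1-C2 double bond, and in the Z-alkene they stand on the same side.

What can be guessed from these drawings alone? The forecaster pictured the phenyl group on C2 turning outward on the way to the E-alkene and inward on the way to the Z-alkene. The inward phenyl group would come close to C8 and C3, and that contact should cost energy. The outward phenyl group should pay no such penalty, and it should stay in conjugation with the new C1-C2 double bond. The forecaster expected that the E-alkene path would have the lower barrier, and it reasoned that the inward contact would set the size of the gap.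

The terms for every figure: unless something else is named, an energy here is an electronic energy at ωB97M-V/def2-TZVP on geometries from B3LYP-D3(BJ)/def2-SVP in the gas phase, and a barrier is counted from the reactant at its lowest located minimum. On the order of the two paths: the blind forecast that the E-alkene path would have the lower barrier holds: the barrier in electronic energy above the reactant at its lowest located minimum at ωB97M-V/def2-TZVP//B3LYP-D3(BJ)/def2-SVP in the gas phase on the Z-alkene path, 12.0 kcal/mol, is higher than that on the E-alkene path, 8.1 kcal/mol. The blind forecast of 4.0 kcal/mol for the gap by which the E-alkene path would lie below the other, both barriers taken in electronic energy above the reactant at its lowest located minimum at ωB97M-V/def2-TZVP//B3LYP-D3(BJ)/def2-SVP in the gas phase, came out 0.1 kcal/mol too large, which counts as a hit.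

What is the separation between the two saddle points, stated by itself? The barrier in electronic energy above the reactant at its lowest located minimum at ωB97M-V/def2-TZVP//B3LYP-D3(BJ)/def2-SVP in the gas phase of the Z-alkene path lies 3.9 kcal/mol above that of the E-alkene path. On those barriers, the E-alkene path is favoured over the Z-alkene path, of the paths computed.

Two barriers are two numbers, and they leave open what the molecule is doing at the top. The question now concerns the two bonds that break. A definition comes in here: by bond order is meant the Wiberg bond order in the IAO basis, by charge the IAO charge, at B3LYP-D3(BJ)/def2-SVP. Take the E-alkene path: C2-N5 has covered 41% of the way to its product bond order at the E-alkene transition state, and C8-N9 has covered 20% of the way to its product bond order. Turn to the Z-alkene path: C2-N5 has covered 47% of the way to its product bond order at the Z-alkene transition state, and C8-N9 has covered 25% of the way to its product bond order. How do the two saddle points compare at the bond next to the phenyl group? Placed side by side, the share of its change in bond order that C2-N5 has made at the E-alkene transition state, 41%, is smaller than that at the Z-alkene transition state, 47%. Where does each saddle point stand on its path? The transition state is early in both paths. Does the charge on the reacting atoms separate the paths? The two paths are about the same in the charge on C2, the charge on C8, the charge on N9 and the charge on N5, all at the transition state.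

One end of each path is still unexamined: the separated diene and dinitrogen. For them, the reaction energy in electronic energy between the separate, relaxed molecules of the two sides at ωB97M-V/def2-TZVP//B3LYP-D3(BJ)/def2-SVP in the gas phase on the E-alkene path, -37.7 kcal/mol, is lower than that on the Z-alkene path, -36.6 kcal/mol. How far does the gap hang on the method? With the method of the geometries, the barrier in electronic energy above the reactant at its lowest located minimum at B3LYP-D3(BJ)/def2-SVP in the gas phase on the E-alkene path, 4.7 kcal/mol, is lower than that on the Z-alkene path, 7.4 kcal/mol.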